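`C[N:5]=[N+:6]=[N-:4].NC(=O)[CH:3]=[CH2:2]>>C[N:5]1[N:6]=[N:4][C@H:3](C(N)=O)[CH2:2]1`

`COC[N:5]=[N+:6]=[N-:4].NC(=O)[CH:3]=[CH2:2]>>COC[N:5]1[N:6]=[N:4][C@H:3](C(N)=O)[CH2:2]1`

One class holds both reactions shown: taken from left to right as drawn, either one is a 1,3-dipolar cycloaddition of an azide to an alkene.

Both reactions hold the same alkene, with C2 as its methylene end and C3 as the carbon bearing the amide group, and both hold the same azide chain of N5, N6 and N4, with N6 at its centre and N4 at its free end. The left-hand side of the methyl member has two separate molecules, the azide with its methyl group and the alkene; the left-hand side of the methoxymethyl member has the azide with its methoxymethyl group and that alkene. The right-hand side of each member is a single molecule, a five-membered ring of N5, N6, N4, C3 and C2. In both reactions the right-hand side has two bonds that the left-hand side lacks: N5-C2 and N4-C3. The N5-N6 bond drops to a single bond, C2-C3 drops to a single bond, and the formal charges on N6 and N4 are lost. The one group that is changed stands on N5 on each side: a methyl group in the methyl member, a methoxymethyl group in the methoxymethyl member. N5 is an atom whose bonds change, and the group is attached to it through carbon; the oxygen of the methoxymethyl group and the methyl beyond that oxygen lie further off.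

Which member has the lower, that is the more negative, reaction energy is said only for differences above 1.0 kcal/mol; both reaction energies are defined alike: the difference between the separate, relaxed molecules of the two sides, with the left-hand side subtracted; what is compared throughout is the electronic reaction energy in the gas phase; the same structures, those optimised at B3LYP-D3(BJ)/def2-SVP, are used at both levels. At B3LYP-D3(BJ)/def2-SVP the methyl member shows a reaction energy of -31.9 kcal/mol, the methoxymethyl member one of -33.0 kcal/mol: a difference of 1.1 kcal/mol, and the methoxymethyl member lies lower. For the reaction energy at B3LYP-D3(BJ)/def2-TZVP the calculation returns -24.7 kcal/mol for the methyl member and -25.3 kcal/mol for the methoxymethyl member; the two differ by 0.6 kcal/mol: too close to call. Subtracting the methyl member's reaction energy from the methoxymethyl member's gives the energy of a formal exchange: the methoxymethyl member's reaction forwards, the methyl member's backwards. The shifts from B3LYP-D3(BJ)/def2-SVP to B3LYP-D3(BJ)/def2-TZVP are +7.2 kcal/mol (the methyl member) and +7.7 kcal/mol (the methoxymethyl member): the difference goes from -1.1 kcal/mol to -0.6 kcal/mol, a change of 0.5 kcal/mol. For this class the count runs over 837 pairs, which draw on 758 reactions: by size, reaction energies shift by 6.8 kcal/mol in the median and differences change by 0.5 kcal/mol; eight in ten differences change by no more than 1.0 kcal/mol; of 574 pairs with a lower member at B3LYP-D3(BJ)/def2-SVP, that member is still the lower at B3LYP-D3(BJ)/def2-TZVP in 490, the other one in 1, and the call is too close in 83; the pairs counted for the class include this pair. For a pair of the class that was not counted, the difference at B3LYP-D3(BJ)/def2-SVP is kept as the estimate at B3LYP-D3(BJ)/def2-TZVP, with 1.0 kcal/mol either way covering eight cases out of ten; of the 574 ranked pairs the ranking survives in 490; for a single reaction energy the median shift is 6.8 kcal/mol: at least twice a difference's 0.5 kcal/mol; what is measured is the change of level, not the error of either level. Held against that rule, this pair's difference changes by 0.5 kcal/mol, within the rule's 1.0 kcal/mol; at B3LYP-D3(BJ)/def2-SVP the lower reaction energy belongs to the methoxymethyl member; at B3LYP-D3(BJ)/def2-TZVP the call is too close.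

How often such an estimate holds was counted on some computed cases of the class; for further cases it may hold less often.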